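Two bonds break and two rise to double bonds in `COc1ccccc1[C@:1]1(C(F)(F)F)[CH2:7][C:9](=O)[O:3]1>>COc1ccccc1[C:1](C(F)(F)F)=[CH2:7].O=[C:9]=[O:3]`: C7-C9 and C1-O3 break, and C7-C1 and O3-C9 each rise to a double bond. As drawn, from left to right, this step is a loss of carbon dioxide from a beta-lactone ([2+2] cycloreversion to an alkene).

So what are you looking at on the left? One molecule with a ring of four atoms: C1 is joined to C7, C7 to C9, C9 to O3, and O3 back to C1. C9 is the carbonyl carbon. It carries an unlabelled oxygen through a double bond and O3 through a single bond, so the ring is a cyclic ester.

What sits at C1? Outside the ring it carries a trifluoromethyl group and an aryl ring, a phenyl ring with a methoxy group on the carbon next to the point of attachment. With C7 and O3, that makes four different substituents, and the drawing gives C1 a defined configuration. And at C7? Two hydrogens: it is a methylene carbon between C1 and C9.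

What stands on the right? Two molecules. One is the alkene `[CH2:7]=[C:1](c1ccccc1OC)C(F)(F)F`, with its new double bond C7-C1: C1 now bears the trifluoromethyl group and the aryl ring, and C7 is a methylene end with its two hydrogens. The configuration drawn at C1 is gone with the ring. The other is carbon dioxide, `O=[C:9]=[O:3]`, in which C9 bears O3 and the formerly carbonyl oxygen, each through a double bond.

The geometries come from B3LYP-D3(BJ)/def2-SVP; the barriers, electronic energies in the gas phase, count from the reactant at its lowest located minimum. Between B3LYP-D3(BJ)/def2-SVP and ωB97M-V/def2-TZVP this step's barrier moves by +9.0 kcal/mol: from 35.4 kcal/mol to 44.4 kcal/mol. The class's own record, 166 steps computed alike: a median move of +6.4 kcal/mol, eight of ten from +4.3 kcal/mol to +8.0 kcal/mol: this step lies over the upper end of that span. The barrier at B3LYP-D3(BJ)/def2-SVP with the class's median added came within 2.1 kcal/mol of the barrier at ωB97M-V/def2-TZVP in eight of ten or more of these steps: allow for as much on a next step of the class. Tried on this step: 41.8 kcal/mol expected, 44.4 kcal/mol found at ωB97M-V/def2-TZVP: off by 2.6 kcal/mol, outside the allowance.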